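`CC(C)/[CH:5]=[N+:4](/C)[CH2-:2].Br[C:7]#[CH:8]`

The ring in which the bonds change has five atoms: C2, N4 and C5 from one molecule, C7 and C8 from the other, as drawn in `CC(C)/[CH:5]=[N+:4](/C)[CH2-:2].Br[C:7]#[CH:8]>>CC(C)[C@@H:5]1[N:4](C)[CH2:2][CH:8]=[C:7]1Br`. The molecule that brings three ring atoms has a positive charge on N4 and a negative charge on C2, a methylene end. N4 bears a methyl group and has a double bond to C5. C5 carries one hydrogen and an isopropyl group. The other molecule is bromoacetylene, a carbon-carbon triple bond with bromine on C7 and hydrogen on C8. The C5-C7 bond forms at the end with the isopropyl group, and the C2-C8 bond forms at the methylene end, which closes the ring. The C5-N4 double bond drops to a single bond, the charges on N4 and C2 are gone, and the C7-C8 triple bond drops to a double bond. What is new in the product is an uncharged ring with one nitrogen and one carbon-carbon double bond. C5 now holds four different groups and is a stereocentre, C7 is a ring alkene carbon bearing bromine, and C2 is a ring methylene.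

This reaction's class has a card (the numbers of one class's reactions, counted together), which rests on 33 reactions of our own computing; each is, as drawn, a 1,3-dipolar cycloaddition of an azomethine ylide to an alkyne; these reactions all pair an azomethine ylide with a terminal alkyne; the card takes, of each reaction, the path that bonds the substituted carbon of the alkyne to the substituted carbon end of the dipole and takes the dipole in the form with the group on its substituted carbon end trans to its N-methyl group; their size: 8 to 11 non-hydrogen atoms in all. A barrier counts from the separated molecules; all energies are electronic, at ωB97M-V/def2-TZVP//B3LYP-D3(BJ)/def2-SVP in the gas phase. On the card the middle eight tenths of the barriers run from -1.0 kcal/mol to 3.8 kcal/mol, around a median of 1.0 kcal/mol. The card checks itself: one member is left out and estimated by the median of the rest, and so each in turn; the mean miss is 1.9 kcal/mol, and for 58% of the members the estimate comes within two kcal/mol. For this reaction, left out of the count, the card says 1.1 kcal/mol. -1.0 kcal/mol is the barrier from this reaction's own calculation. Counted from the separated molecules this barrier is negative: the two first bind to a complex, and the saddle point still lies below where they started. This barrier lies at the lower edge of the span in which eight of ten of the card's barriers lie, within 0.1 kcal/mol of that end. At 2.1 kcal/mol too high, the estimate's miss is about as large as the card's mean error of 1.9 kcal/mol. The two forming bonds go by length on the card: the shorter of each reaction with the shorter ones, the longer with the longer; at the saddle point, in eight of ten of the card's reactions the shorter forming bond (C5-C7 here) measures between 2.29 Å and 2.53 Å; the card's estimate is 2.44 Å, the calculated length 2.61 Å; in eight of ten of the card's reactions the longer forming bond (C2-C8 here) measures between 2.52 Å and 2.72 Å; the card's estimate is 2.60 Å, the calculated length 2.68 Å.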